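`c1ccc(O[C:2](/[CH:8]=[CH:6]\[CH:5]=[CH2:3])=[CH2:7])cc1>>c1ccc(O[C:2]2=[CH:8][CH:6]=[CH:5][CH2:3][CH2:7]2)cc1`

`C1CC1[C:2](/[CH:8]=[CH:6]\[CH:5]=[CH2:3])=[CH2:7]>>C1CC1[C:2]1=[CH:8][CH:6]=[CH:5][CH2:3][CH2:7]1`

The two reactions shown share their class: either one, taken from left to right as drawn, is a 6 pi electrocyclic ring closure.

One group separates the two structures: the substituent on C2 is a phenoxy group, bound through its oxygen, in the phenoxy member, and a cyclopropyl group, bound through a ring carbon, in the cyclopropyl member. The left-hand side of each reaction is an open-chain triene, its carbon chain running C7, C2, C8, C6, C5, C3. The right-hand side of each reaction is a six-membered carbon ring, a cyclohexadiene, with the varied group as a substituent on the ring. The two reactions make the same bond changes. The bond present on the right-hand side and absent on the left-hand side is C3-C7, the new single bond that forms between the two ends of the chain. C5-C6 and C8-C2 each rise to a double bond. The double bonds C3-C5, C6-C8 and C2-C7 are gone: each drops to a single bond. On both sides the varied group sits directly on C2, an atom whose bonds to C7 and C8 change. C2 is a chain atom on the left-hand side and a ring atom on the right-hand side. It is bonded to C7, so the group stands next to one end of the new bond.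

Lower means further towards the negative; at 1.0 kcal/mol or less apart, two reaction energies are too close to call; reactants and products keep their gas-phase structures, and the solvent model is applied to these in a single-point calculation; both reaction energies are defined alike: the difference between the reactant and the product, each at its lowest located minimum, with the left-hand side subtracted; only the medium changes; the reaction energies stay electronic and at B3LYP-D3(BJ)/def2-SVP. Taken in the gas phase, the reaction energy is -19.0 kcal/mol in the phenoxy member's case and -20.2 kcal/mol in the cyclopropyl member's; the two differ by 1.2 kcal/mol, with the cyclopropyl member the lower. The phenoxy member has a reaction energy of -18.9 kcal/mol in a conductor-like polarizable continuum model of toluene, the cyclopropyl member one of -19.9 kcal/mol: a difference of 1.0 kcal/mol, too close to call. The difference, the cyclopropyl member's reaction energy less the phenoxy member's, is what a formal exchange would cost or give: the cyclopropyl member's reaction forwards together with the phenoxy member's backwards. On going from the gas phase to the conductor-like model of toluene the reaction energy of the phenoxy member shifts by +0.1 kcal/mol, the one of the cyclopropyl member by +0.3 kcal/mol; with its sign, the difference is -1.2 kcal/mol before and -1.0 kcal/mol after the change, 0.2 kcal/mol apart. From 88 reactions of this class 108 pairs were formed and counted: one reaction energy shifts by 0.2 kcal/mol and a pair's difference by 0.1 kcal/mol (median sizes); in eight pairs out of ten the difference changes by 0.3 kcal/mol at most; a lower member is named in the gas phase in 81 pairs; in the conductor-like model of toluene that member stays lower in 77, gives way in none, and the call is too close in 4; this pair is part of that count. If a further pair from the class is to be judged, the difference in the gas phase is kept as the estimate in the conductor-like model of toluene, with 0.3 kcal/mol either way covering eight cases out of ten; the ranking is kept in 77 of 81 ranked pairs; single reaction energies are shifted at least twice as much, 0.2 kcal/mol against 0.1 kcal/mol in the median; agreement between the two settings is counted; the accuracy of the continuum model is a separate matter. The rule, applied to this pair, misses by 0.2 kcal/mol, within the 0.3 kcal/mol allowed; the cyclopropyl member lies lower in the gas phase, while in the conductor-like model of toluene no lower member can be named.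

How often such an estimate holds was counted on some computed cases of the class; for further cases it may hold less often.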